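What sits on the reacting atoms? The reactant `CCC[C@H:1]1[CH2:2][O:3][C:4]1=O` is a four-membered ring. C1 carries a propyl chain and one hydrogen, C2 is a methylene group, and C4 is the carbonyl carbon, joined to O3 and C1. What must change? C1-C4 breaks and C2-O3 breaks, C1-C2 rises to a double bond, and O3-C4 rises to a double bond, giving `C=CCCC` and `O=C=O`.

How high should the climb be? The forecaster reasoned that breaking both bonds in a fully symmetric way would be forbidden. It reasoned that the real path should be uneven, with C2-O3 stretching ahead of C1-C4. It expected a polar saddle point with no solvent to help, and a barrier that should stay beneath that of a simple bond homolysis. The forecaster argued that opening the ring and forming the strong double bonds of carbon dioxide would make the reaction release energy.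

A number needs a convention first: the level is ωB97M-V/def2-TZVP//B3LYP-D3(BJ)/def2-SVP in the gas phase and the energies are given in electronic energy, unless something else is named; a barrier is counted from the reactant at its lowest located minimum. How high is the saddle point, then? The calculation finds a barrier of 44.6 kcal/mol in electronic energy above the reactant at its lowest located minimum at ωB97M-V/def2-TZVP//B3LYP-D3(BJ)/def2-SVP in the gas phase. The blind forecast of 42.0 kcal/mol for the barrier in electronic energy above the reactant at its lowest located minimum at ωB97M-V/def2-TZVP//B3LYP-D3(BJ)/def2-SVP in the gas phase came out 2.6 kcal/mol too low.

Is that bare figure the whole cost? The vibrations come next: they leave a barrier of 41.7 kcal/mol in electronic energy with zero-point energy above the reactant at its lowest located minimum at ωB97M-V/def2-TZVP//B3LYP-D3(BJ)/def2-SVP in the gas phase. The enthalpy of activation is the enthalpy of the saddle point minus that of the reactant, the heat that must go in at constant pressure to reach it. For this step that quantity is a barrier of 42.0 kcal/mol in enthalpy above the reactant at its lowest located minimum at ωB97M-V/def2-TZVP//B3LYP-D3(BJ)/def2-SVP in the gas phase.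

What of free energy? The harmonic treatment yields a barrier of 41.3 kcal/mol in free energy (harmonic, 1 atm) above the reactant at its lowest located minimum at ωB97M-V/def2-TZVP//B3LYP-D3(BJ)/def2-SVP in the gas phase, and the other standard state brings a barrier of 41.3 kcal/mol in free energy (harmonic, 1 M) above the reactant at its lowest located minimum at ωB97M-V/def2-TZVP//B3LYP-D3(BJ)/def2-SVP in the gas phase. Does the handling of the low modes matter? After Grimme, the count stands at a barrier of 41.5 kcal/mol in free energy (low modes after Grimme, 1 atm) above the reactant at its lowest located minimum at ωB97M-V/def2-TZVP//B3LYP-D3(BJ)/def2-SVP in the gas phase, and in the other standard state at a barrier of 41.5 kcal/mol in free energy (low modes after Grimme, 1 M) above the reactant at its lowest located minimum at ωB97M-V/def2-TZVP//B3LYP-D3(BJ)/def2-SVP in the gas phase.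

From where is the count made? Taken from the end of the path itself, the climb comes out as a barrier of 44.2 kcal/mol in electronic energy above the minimum at the reactant end of the path at ωB97M-V/def2-TZVP//B3LYP-D3(BJ)/def2-SVP in the gas phase.

Last, what does the whole step release? The fragmentation has a reaction energy of -9.5 kcal/mol in electronic energy between the separate, relaxed molecules of the two sides at ωB97M-V/def2-TZVP//B3LYP-D3(BJ)/def2-SVP in the gas phase. The blind forecast of -20.0 kcal/mol for the reaction energy in electronic energy between the separate, relaxed molecules of the two sides at ωB97M-V/def2-TZVP//B3LYP-D3(BJ)/def2-SVP in the gas phase came out 10.5 kcal/mol too low.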